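`C/[N:4]=[CH:8]/[CH:5]=[C:7](/C1CCC1)[O:6][C:9](C)=O`

Let us start with what stands on the board. N4 carries a methyl group and is double-bonded to C8. C8 is joined to C5, C5 is double-bonded to C7, and C7 bears a cyclobutyl ring and O6. O6 in turn holds C9, the carbonyl carbon of an acetyl group. So the acetyl group sits at one end of the chain and the methyl-bearing nitrogen at the other. Here is the step as drawn: `C/[N:4]=[CH:8]/[CH:5]=[C:7](/C1CCC1)[O:6][C:9](C)=O>>C[N:4](/[CH:8]=[CH:5]\[C:7](C1CCC1)=[O:6])[C:9](C)=O`. As drawn, from left to right, this step is a 1,5-shift of an acyl group from oxygen to nitrogen.

Reading the two sides, we see N4-C9 form and O6-C9 break. Across the chain, C8-C5 rises to a double bond and C7-O6 rises to a double bond. N4-C8 drops to a single bond and C5-C7 drops to a single bond. The cyclobutyl ring and the methyl group on N4 keep their places in the drawing.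

What might one predict from these structures alone? The forecaster reasoned that the step trades a weak enol ester arrangement for an amide-type bond to nitrogen plus a true ketone carbonyl. It reasoned that the chain would stay conjugated. The forecaster expected the step to run downhill on these gains. For the climb, the forecaster pictured N4 reaching C9 with O6 departing. It judged the imine nitrogen a moderate nucleophile and the ester carbonyl a moderately electrophilic partner. The forecaster assumed that the cyclic arrangement would keep the cost of this approach in check. The forecaster argued that nothing around the molecule would stabilise the developing charge separation.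

How high is the climb, then? What follows is electronic energy at ωB97M-V/def2-TZVP on geometries from B3LYP-D3(BJ)/def2-SVP in the gas phase wherever nothing else is named, with each barrier counted from the reactant at its lowest located minimum. For our step the calculation gives a 10.1 kcal/mol barrier in electronic energy above the reactant at its lowest located minimum at ωB97M-V/def2-TZVP//B3LYP-D3(BJ)/def2-SVP in the gas phase. The blind forecast of 27.0 kcal/mol for the barrier in electronic energy above the reactant at its lowest located minimum at ωB97M-V/def2-TZVP//B3LYP-D3(BJ)/def2-SVP in the gas phase was 16.9 kcal/mol too high.

From where do we count? The minimum at the reactant end of the path offers a second starting point, and from it we read a 9.9 kcal/mol barrier in electronic energy above the minimum at the reactant end of the path at ωB97M-V/def2-TZVP//B3LYP-D3(BJ)/def2-SVP in the gas phase.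

Now we keep the structures and vary the level. The barrier in electronic energy above the reactant at its lowest located minimum in the gas phase, always with the saddle point and the minima on both sides as optimised at B3LYP-D3(BJ)/def2-SVP, comes to 8.7 kcal/mol at B3LYP-D3(BJ)/def2-SVP, 9.7 kcal/mol at B3LYP-D3(BJ)/6-31G(d), 7.2 kcal/mol at PBE0-D3(BJ)/def2-TZVP, 9.9 kcal/mol at ωB97X-D/def2-TZVP and 10.1 kcal/mol at ωB97M-V/def2-TZVP. Set against the geometry's own level, the three shifts come one at a time. Taking them in turn, in electronic energy in the gas phase, the change from B3LYP-D3(BJ)/def2-SVP to B3LYP-D3(BJ)/6-31G(d)//B3LYP-D3(BJ)/def2-SVP moves the barrier, counted from the reactant at its lowest located minimum, by 1.0 kcal/mol, which counts as about the same. Next, in electronic energy in the gas phase, the change from B3LYP-D3(BJ)/def2-SVP to PBE0-D3(BJ)/def2-TZVP//B3LYP-D3(BJ)/def2-SVP lowers the barrier, counted from the reactant at its lowest located minimum, by 1.5 kcal/mol. Finally, in electronic energy in the gas phase, the change from B3LYP-D3(BJ)/def2-SVP to ωB97X-D/def2-TZVP//B3LYP-D3(BJ)/def2-SVP raises the barrier, counted from the reactant at its lowest located minimum, by 1.2 kcal/mol.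

Where does the step lead? The step closes on a reaction energy of -6.3 kcal/mol in electronic energy between the minima at the two ends of the path at ωB97M-V/def2-TZVP//B3LYP-D3(BJ)/def2-SVP in the gas phase. The geometry's own level gives a reaction energy of -7.5 kcal/mol in electronic energy between the minima at the two ends of the path at B3LYP-D3(BJ)/def2-SVP in the gas phase. The calculation also has a reaction energy of -9.4 kcal/mol in electronic energy between the separate, relaxed molecules of the two sides at ωB97M-V/def2-TZVP//B3LYP-D3(BJ)/def2-SVP in the gas phase. The blind forecast of -19.0 kcal/mol for the reaction energy in electronic energy between the separate, relaxed molecules of the two sides at ωB97M-V/def2-TZVP//B3LYP-D3(BJ)/def2-SVP in the gas phase was 9.6 kcal/mol too low.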